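`O=[N+]([O-])c1cccc([C@H:11]2[CH:2]=[CH:10][CH2:4][CH:7]=[CH:3]2)c1`

Right, bonds to begin with. H11-H4 forms. H11-C11 breaks. C4-H4 breaks. That makes one new bond and two lost ones, and each lost one ties a hydrogen to a ring carbon.

I write the whole reaction out with its labels: `O=[N+]([O-])c1cccc([C@H:11]2[CH:2]=[CH:10][CH2:4][CH:7]=[CH:3]2)c1>>O=[N+]([O-])c1cccc(-[c:11]2[cH:2][cH:10][cH:4][cH:7][cH:3]2)c1.[H][H]`.

Now I read the ring. It is a six-membered carbon ring. C11 carries H11 and the second ring, the one with the nitro group. Its neighbours in the ring are C2 and C3. C4 is the methylene carbon. It carries H4 and one more hydrogen, which stays. Its neighbours in the ring are C10 and C7. Walking round from C11, I pass C2 and C10 to reach C4. The other way round, I pass C3 and C7. So two ring atoms separate C11 from C4 on each side, and the two hydrogens that must meet are bonded to carbons that share no bond.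

The drawing has C2-C10 and C7-C3 as double bonds. C11-C2, C11-C3, C10-C4 and C4-C7 are single. The ring has to change too: those four gain double-bond character, and C2-C10 and C7-C3 lose some of theirs. The nitro group has no bond on my list. The link between the two rings has none either. The products are `O=[N+]([O-])c1cccc(-c2ccccc2)c1` and `[H][H]`.

As drawn, from left to right, this step is a loss of dihydrogen from a cyclohexa-1,4-diene to an arene.

So what is open? How high is the barrier? Where along the path does the transition state lie? Do H11-C11 and C4-H4 change together, or one after the other? Is one of the two further along at the transition state?

I need a convention for the heights: barriers are counted from the minimum at the reactant end of the path; unless something else is named they are given in electronic energy, in the gas phase, at B3LYP-D3(BJ)/def2-SVP.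

I begin with the height of the saddle point. The calculation finds a barrier in electronic energy above the minimum at the reactant end of the path at B3LYP-D3(BJ)/def2-SVP in the gas phase that comes to 45.4 kcal/mol. Right beside it stands a barrier in electronic energy above the minimum at the reactant end of the path at ωB97M-V/def2-TZVP//B3LYP-D3(BJ)/def2-SVP in the gas phase that comes to 48.9 kcal/mol.

Next comes the place of the saddle point on the path. The transition state lies at 36% of the stretch of the path in which the bonds change.

I want to judge the bonds by number now, so I fix the terms: by bond order is meant the Wiberg bond order in the IAO basis, by charge the IAO charge. Judged by how far the bond changes have come, the transition state is central.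

Now the pair of bonds to hydrogen that have to break. Along the path H11-C11 and C4-H4 change together. At the saddle point itself, H11-C11 and C4-H4 are about equally far along at the transition state.

I move on beyond the saddle point. I keep my eye on three bonds: the new one between the two hydrogens, and the two that tie those hydrogens to C11 and C4. 51% into the stretch of the path in which the bonds change, the electronic energy at B3LYP-D3(BJ)/def2-SVP in the gas phase stands at 41.9 kcal/mol above the minimum at the reactant end of the path; H11-H4 is 0.89 Å long (bond order 0.65), H11-C11 is 1.66 Å long (0.25), C4-H4 is 1.63 Å long (0.27).

I stay with the same three bonds and look at them once more, at the last place I want to inspect. 95% into that stretch the energy stands at 19.9 kcal/mol; H11-H4 is 0.77 Å long (bond order 0.93), H11-C11 is 2.09 Å long (0.05), C4-H4 is 2.06 Å long (0.05).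

The point at 95% of that stretch is not the path's end: its energy stands 26.0 kcal/mol above the minimum at the product end of the path. The step comes with a -6.1 kcal/mol reaction energy in electronic energy between the minima at the two ends of the path at B3LYP-D3(BJ)/def2-SVP in the gas phase.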